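Groups at the reacting atoms first, straight from the drawing: `CCC[C:3](=[C:6]=[O:5])[C:10](C)=[O:4].C[CH:1]=[O:7]>>CCC[C:3]1=[C:10](C)[O:4][C@H:1](C)[O:7][C:6]1=[O:5]`. As drawn, from left to right, this step is a [4+2] cycloaddition of an alpha-oxoketene with a carbonyl compound to a 1,3-dioxin-4-one. In `CCC[C:3](=[C:6]=[O:5])[C:10](C)=[O:4]`, C3 carries a propyl chain and two unsaturated neighbours: the ketene carbon C6, double-bonded to both C3 and O5, and the acetyl carbon C10, which bears a methyl group and the carbonyl oxygen O4. The partner `C[CH:1]=[O:7]` is acetaldehyde: its carbonyl carbon C1 bears a methyl group and a hydrogen, and O7 is its carbonyl oxygen. Two bonds form, O4-C1 and C6-O7. Inside the aldehyde, C1-O7 drops to a single bond. In the oxoketene, O4-C10 drops to a single bond, C10-C3 rises to a double bond, and C3-C6 drops to a single bond. The product `CCC[C:3]1=[C:10](C)[O:4][C@H:1](C)[O:7][C:6]1=[O:5]` has a new six-membered ring: C1 now stands between O4 and O7 and carries its methyl group and hydrogen, while C6 is a ring carbonyl carbon bearing O7 and O5. Counted from the separated molecules: electronic energies, gas phase, geometries from B3LYP-D3(BJ)/def2-SVP throughout. 3.5 kcal/mol at B3LYP-D3(BJ)/def2-SVP, 7.8 kcal/mol at ωB97M-V/def2-TZVP: this step's barrier moves by +4.3 kcal/mol between the two. In its class 86 steps are computed alike, median move +4.6 kcal/mol; eight of ten are found in the span from +3.6 kcal/mol to +5.6 kcal/mol: this step lies inside that span. For a next step computed alike, put the ωB97M-V/def2-TZVP barrier at the B3LYP-D3(BJ)/def2-SVP barrier plus the class's median, allowance 1.0 kcal/mol: in the class itself that held for eight of ten or more of the steps. Left as they are, this step's two barriers are 4.3 kcal/mol apart; the sum comes to 8.1 kcal/mol with the median, 0.3 kcal/mol away: within the allowance. This step is one of the 86 steps counted.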